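Begin with what the forecaster could see, and what it could not. It had the structures, the bonds that change, the level, the medium and the question. It had no number of the calculation: no energy, no length, no bond order. So let us start from the same drawing. Look at the step with its atom labels: `C[C@]1(c2ccc(F)cc2)C[C@@H:3]2[C:2](=O)[O:8][C@H:1]1[CH:7]=[CH:9]2>>O=[C:2]=[O:8].C[C@]1(c2ccc(F)cc2)C[CH:3]=[CH:9][CH:7]=[CH:1]1`. The step drawn here, read from left to right, is a retro-Diels-Alder loss of carbon dioxide from the bicyclic adduct of a 2-pyrone and an alkene.

What can you read off that drawing? The reactant holds a six-membered carbon ring made of C1, C7, C9, C3, a methylene carbon and a quaternary carbon, which bears the methyl and fluorophenyl groups. Across this ring runs a two-atom bridge: C3 is bonded to the carbonyl carbon C2, C2 to O8, and O8 to C1. The ring has one double bond, between C7 and C9.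

Which bonds have to change? Two bonds break, C3-C2 and C1-O8, and that frees carbon dioxide. In the same step O8-C2 rises to a double bond, C3-C9 and C7-C1 each rise to a double bond, and C9-C7 drops to a single bond. What remains is the six-membered ring with two conjugated double bonds.

How would somebody with only this drawing reason? The forecaster assumed that both bonds would break in one event. It reasoned that the remaining ring would be only a cyclohexadiene, so the driving force would lie mainly in the release of a very stable small molecule. The forecaster judged from this how high the barrier should stand.

And the two breaking bonds? The forecaster expected them to be unequally advanced. It reasoned that O8 could accept negative charge as its bond to C1 opened. It thought that C1 could carry positive or radical character next to the C7-C9 double bond. The forecaster expected C1-O8 to be the longer bond at the saddle point and C3-C2 to be the shorter one.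

What of the overall look of that point? The forecaster pictured a central transition state. Both bonds would be stretched there, the diene would not yet be planar and the carbon dioxide would not yet be linear.

Now let us turn to the calculation, beginning with the energy. You need its convention: barriers are counted from the reactant at its lowest located minimum; unless something else is named they are given in electronic energy, in the gas phase, at ωB97M-V/def2-TZVP//B3LYP-D3(BJ)/def2-SVP. Start with the two ends of the step, where the calculation arrives at a reaction energy in electronic energy between the separate, relaxed molecules of the two sides at ωB97M-V/def2-TZVP//B3LYP-D3(BJ)/def2-SVP in the gas phase that comes to -2.8 kcal/mol. The climb between those ends comes to a 39.2 kcal/mol barrier in electronic energy above the reactant at its lowest located minimum at ωB97M-V/def2-TZVP//B3LYP-D3(BJ)/def2-SVP in the gas phase. The blind forecast of 33.0 kcal/mol for the barrier in electronic energy above the reactant at its lowest located minimum at ωB97M-V/def2-TZVP//B3LYP-D3(BJ)/def2-SVP in the gas phase was 6.2 kcal/mol too low.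

Next comes the geometry, and you should take the carbon side on its own. The path opens with C3-C2 measuring 1.53 Å at the reactant end of the path, and the saddle point has C3-C2 measuring 1.76 Å at the transition state. The forecast of 2.15 Å for C3-C2 was 0.39 Å too long.

What about the oxygen side? Here the path opens with C1-O8 measuring 1.45 Å at the reactant end of the path, and the optimised saddle point has C1-O8 measuring 2.23 Å at the transition state. The forecast of 2.25 Å for C1-O8 was 0.02 Å too long, which counts as a hit.

How far have the bonds come at that point? For this question you need bond orders: charges are IAO charges and bond orders are Wiberg bond orders in the IAO basis, at B3LYP-D3(BJ)/def2-SVP. The two breaking bonds appear as C3-C2 with a bond order of 0.61 at the transition state and C1-O8 with a bond order of 0.26. In the rest of the reacting system you find C3-C9 with a bond order of 1.25, C7-C1 with a bond order of 1.42 and O8-C2 with a bond order of 1.50. The ring bond between C9 and C7 appears as C9-C7 with a bond order of 1.46.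

Set those figures on the scale of each bond's whole change. C3-C2 has made 35% of its change in bond order, and C1-O8 has made 72% of its change in bond order. The two breaking bonds have made 53% of their change in bond order on average. As for the sequence, along the path C1-O8 changes before C3-C2. The path has a single stage.

Where on the path does all this place the saddle point? The blind forecast that the transition state would be central holds: the saddle point is central.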